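What barrier does the rearrangement `C/[CH:8]=[CH:4]\[CH2:1][O:9]/[CH:3]=[CH:5]/c1ccoc1>>C[C@H:8]([CH:4]=[CH2:1])[C@@H:5](c1ccoc1)[CH:3]=[O:9]` have, and how far does that barrier differ from one calculation to the next on the same saddle point?

The bonds change in a ring of six atoms at the saddle point, a chair made up of C1, C4, C8, C5, C3 and O9. In the reactant these atoms form an open chain, which reads C5, C3, O9, C1, C4, C8 from one end to the other. C5 and C3 share a double bond, drawn trans, with the furan ring on C5 and O9 on C3. O9 links C3 to C1, a methylene carbon, and is the oxygen of an ether. C1 is joined to C4, and C4 shares a double bond, drawn cis, with C8, which bears the methyl group. The two ends of the chain, C5 and C8, are unbonded in the reactant and joined in the product.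

Reading the product against the reactant gives the changes. C5-C8 forms. O9-C1 breaks. C3-O9 rises to a double bond; C3 and O9 are the aldehyde group of the product. C1-C4 rises to a double bond; C4 and C1 are its vinyl group, with C1 as the methylene end. C5-C3 drops to a single bond, and C4-C8 drops to a single bond. In the product C5 carries the furan ring, the aldehyde group, a hydrogen and C8, while C8 carries the methyl group, the vinyl group, a hydrogen and C5, and both are drawn as stereocentres. What remains to be found is the height of the climb from the reactant to the saddle point.

Energies are electronic, at B3LYP-D3(BJ)/def2-SVP; the barrier is counted from the minimum at the reactant end of the path; each number in a solvent rests on single points at the gas-phase geometries and is set against the gas phase; 0.5 kcal/mol or less counts as about the same. The calculation finds a barrier of 23.1 kcal/mol in the gas phase for this rearrangement. The furan ring stands on C5 in both drawn structures, outside the chain of reacting atoms. With the conductor-like model, acetonitrile lowers the barrier by 0.8 kcal/mol; toluene lowers it by 0.4 kcal/mol: the second counts as about the same as in the gas phase. The methyl group likewise stands outside that chain, on C8 on both sides of the arrow. With SMD, acetonitrile leaves the barrier unchanged to the tenth of a kcal/mol; toluene raises it by 0.2 kcal/mol: both count as about the same as in the gas phase. For acetonitrile SMD leaves the barrier 0.8 kcal/mol above the conductor-like model's, the larger of the two gaps between the models. O9 carries two single bonds on the left of the arrow and one double bond on the right. By charge is meant the IAO charge. The labelled atoms are, as drawn, the chain C5, C3, O9, C1, C4, C8, and at them C5-C8 forms, O9-C1 breaks, C3-O9 and C1-C4 rise to double bonds, and C5-C3 and C4-C8 drop to single bonds. The labelled atoms bear 0.17 e more charge, whatever its sign, at the transition state than at the reactant end of the path. Take 100 steps computed alike whose labelled atoms bear over 0.10 e more charge, signs aside, at the transition state: acetonitrile in the conductor-like model lowers the barrier in 64 of them, leaves it about the same in 20 and raises it in 16; this step is among the 64 with the lower barrier; in SMD acetonitrile leaves this step's barrier about the same.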